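The reactant `[CH3:1][CH2:4][C:7](C)(C)[C:5](C)=[O:8]` is a methyl ketone. Its carbonyl carbon C5 carries the oxygen O8 and a methyl group, and it is bonded to C7, a quaternary carbon with two methyl groups of its own. The fourth substituent on C7 is an ethyl group: the methylene carbon C4 and then the terminal carbon C1, which bears the hydrogen H1. The products are ethylene, `[CH2:1]=[CH2:4]`, and the enol `C[C:7](C)=[C:5](C)[OH:8]`. To get there, O8-H1 forms, H1-C1 breaks and C7-C4 breaks. In the drawn structures C4-C1 rises to a double bond, C5-C7 rises to a double bond, and C5-O8 drops to a single bond. The reacting atoms O8, H1, C1, C4, C7 and C5 form a ring of six atoms at the transition state.

From the structures alone, the forecaster reasoned that a cyclic shift of this kind needs no charged or radical intermediate, so the path should run in one continuous stage. It reasoned that two strong single bonds would be loosened at once and that the products should lie above the ketone in energy, so the climb was expected to be costly. The forecaster thought that the two methyl groups on C7 should ease the cleavage and should stabilise the developing enol double bond. The hydrogen was expected to start leaving C1 before its bond to O8 would be made, so that H1-C1 would be the earlier change of the two. The forecaster judged the reaction to be endothermic without being extremely so, and it expected a transition state in the middle of the path.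

Two conventions are needed to follow the path: barriers are counted from the minimum at the reactant end of the path; unless something else is named they are given in electronic energy, in the gas phase, at B3LYP-D3(BJ)/def2-SVP, and charges are IAO charges and bond orders are Wiberg bond orders in the IAO basis. The place to look on the way up is the hydrogen H1 between its two partners, along with the link from C7 to the ethyl group: 24% into the stretch of the path in which the bonds change, the electronic energy at B3LYP-D3(BJ)/def2-SVP in the gas phase stands at 30.8 kcal/mol above the minimum at the reactant end of the path; O8-H1 is 1.70 Å long (bond order 0.07), H1-C1 is 1.10 Å long (0.86), C7-C4 is 1.97 Å long (0.77). What is the height of the top? The calculation gives a 55.0 kcal/mol barrier in electronic energy above the minimum at the reactant end of the path at B3LYP-D3(BJ)/def2-SVP in the gas phase. A single-point energy on the same geometries yields a 61.4 kcal/mol barrier in electronic energy above the minimum at the reactant end of the path at ωB97M-V/def2-TZVP//B3LYP-D3(BJ)/def2-SVP in the gas phase. On the height, the blind forecast of 53.0 kcal/mol for the barrier in electronic energy above the minimum at the reactant end of the path at B3LYP-D3(BJ)/def2-SVP in the gas phase was 2.0 kcal/mol too low, which counts as a hit.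

Where on the path does this top lie? Among the bond changes, the transition state comes at 54% of the stretch of the path in which the bonds change. Regarding its position, the blind forecast that the transition state would be central does not hold: judged by how far the bond changes have come, the transition state is late. The three bonds that are made or broken can each be located by the midpoint of their change. C7-C4 reaches half of its change at 49% of the stretch of the path in which the bonds change, and H1-C1 reaches half of its change at 51% of that stretch. For the new bond to oxygen, O8-H1 reaches half of its change at 52% of that stretch. As to the sequence, the blind forecast that H1-C1 would change before O8-H1 along the path stays open: the calculation does not settle it. The forecast that the path would run in one stage holds: along the path the bonds change in one stage.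

Beyond the top, the thing to look at is the separation of the two fragments, ethylene on one side and the enol with its new hydroxyl group on the other: 99% into the stretch of the path in which the bonds change, the electronic energy at B3LYP-D3(BJ)/def2-SVP in the gas phase stands at 42.9 kcal/mol above the minimum at the reactant end of the path; O8-H1 is 0.97 Å long (bond order 0.80), H1-C1 is 2.01 Å long (0.05), C7-C4 is 2.65 Å long (0.05).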